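`c1ccc([C:4]#[N+:1][S-:6])cc1.CCOC(=O)C[C:5]#[CH:2]>>CCOC(=O)C[c:5]1[c:4](-c2ccccc2)[n:1][s:6][cH:2]1`

`c1ccc([C:4]#[N+:1][S-:6])cc1.COC(=O)CC[C:5]#[CH:2]>>COC(=O)CC[c:5]1[c:4](-c2ccccc2)[n:1][s:6][cH:2]1`

The two reactions shown share their class: either one, taken from left to right as drawn, is a 1,3-dipolar cycloaddition of a nitrile sulfide to an alkyne.

One group separates the two structures, and it stands on the methylene carbon of the alkyne. In the ethoxycarbonyl member that carbon carries an ethoxycarbonyl group; in the (methoxycarbonyl)methyl member it carries a (methoxycarbonyl)methyl group.

Each left-hand side is two separate molecules. One is the nitrile sulfide, with a phenyl ring on C4, a triple bond between C4 and N1, and S6 on N1; N1 has the formal plus charge and S6 the formal minus charge. The other is a terminal alkyne with a triple bond between C5 and C2, where C2 is the end carbon and C5 bears the methylene carbon.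

Each right-hand side is one uncharged molecule built around a five-membered ring of one sulfur, one nitrogen and three carbons. It has two bonds that the left-hand side lacks: C4-C5 forms and S6-C2 forms. The triple bonds C4-N1 and C5-C2 are gone as triple bonds, and each of these atom pairs remains joined by a ring bond.

The changed group stands on no atom whose bonds change. On the left-hand side, the methylene carbon separates it from the alkyne carbon C5. On the right-hand side, the same methylene carbon separates it from the ring carbon C5.

Reactants and products keep their gas-phase structures, and the solvent model is applied to these in a single-point calculation; one definition serves both members: right-hand side less left-hand side, taken between the separate, relaxed molecules of the two sides; lower means further towards the negative; at 1.0 kcal/mol or less apart, two reaction energies are too close to call; neither the kind of energy nor the level changes: each number is an electronic reaction energy at B3LYP-D3(BJ)/def2-SVP.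

For the reaction energy in the gas phase the calculation returns -81.0 kcal/mol for the ethoxycarbonyl member and -78.6 kcal/mol for the (methoxycarbonyl)methyl member; the difference comes to 2.4 kcal/mol, and the lower value belongs to the ethoxycarbonyl member.

The ethoxycarbonyl member has a reaction energy of -79.2 kcal/mol in a conductor-like polarizable continuum model of toluene, the (methoxycarbonyl)methyl member one of -77.0 kcal/mol: the ethoxycarbonyl member is lower in reaction energy by 2.2 kcal/mol.

Run the (methoxycarbonyl)methyl member's reaction forwards and the ethoxycarbonyl member's backwards, on paper: the energy of that exchange is the (methoxycarbonyl)methyl member's reaction energy less the ethoxycarbonyl member's.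

On going from the gas phase to the conductor-like model of toluene the reaction energy of the ethoxycarbonyl member shifts by +1.8 kcal/mol, the one of the (methoxycarbonyl)methyl member by +1.6 kcal/mol; the difference reads +2.4 kcal/mol in the gas phase and +2.2 kcal/mol in the conductor-like model of toluene and so changes by 0.2 kcal/mol.

For 434 counted pairs from 325 reactions of the class, this change of medium shifts a reaction energy by 1.8 kcal/mol and the difference within a pair by 0.2 kcal/mol, median sizes; in eight pairs out of ten the difference changes by at most 0.5 kcal/mol; a lower member is named in the gas phase in 229 pairs; in the conductor-like model of toluene that member stays lower in 209, gives way in none, and the call is too close in 20; this pair was itself counted for the class.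

Given a further pair from this class, carry the difference in the gas phase over unchanged; eight times out of ten the difference in the conductor-like model of toluene lies within 0.5 kcal/mol of that; the ranking is kept in 209 of 229 ranked pairs; one reaction energy alone shifts by 1.8 kcal/mol in the median, at least double the 0.2 kcal/mol of a difference; the 0.5 kcal/mol reflects how the differences scatter, not how accurate the continuum model is.

In this pair the difference changes by 0.2 kcal/mol, within the rule's 0.5 kcal/mol; and the ethoxycarbonyl member keeps the lower reaction energy from the gas phase to the conductor-like model of toluene.

How often such an estimate holds was counted on some computed cases of the class; for further cases it may hold less often.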